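The forecaster could see the two drawn molecules, the bonds that change, the level and the medium, and it could see no number from the calculation. The reaction as drawn is `Clc1ccccc1[C:6]#[N+:4][O-:5].FC(F)(F)[C:9]#[CH:8]>>FC(F)(F)[c:9]1[c:6](-c2ccccc2Cl)[n:4][o:5][cH:8]1`. The step drawn here, read from left to right, is a 1,3-dipolar cycloaddition of a nitrile oxide to an alkyne. Partner A is `[O-:5][N+:4]#[C:6]c1ccccc1Cl`, which bears N4, O5 and C6, and partner B is `[CH:8]#[C:9]C(F)(F)F`, which bears C8 and C9.

In partner A, C6 carries a phenyl ring with a chlorine on the ring carbon next to the point of attachment. C6 is triple-bonded to N4, and N4 carries O5. N4 bears the formal plus charge and O5 the formal minus charge. In partner B, C9 carries the trifluoromethyl group and is triple-bonded to C8, and C8 carries a hydrogen. Two bonds form, C6-C9 and O5-C8, so a ring closes. The ring of the product has five atoms, which run C6, N4, O5, C8, C9 and back to C6. The chlorophenyl group stays on C6, the trifluoromethyl group stays on C9 and the hydrogen stays on C8.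

The forecaster reasoned that no bond would break outright in this step. It expected a strongly exothermic reaction for that reason. The forecaster concluded that the transition state should be early, with both forming bonds still long. The trifluoromethyl group on C9 was thought to pull electron density away and make C9 the more electrophilic carbon of the alkyne, a ranking that is probably mistaken, since in such an alkyne that role usually falls to the terminal carbon, C8. From its own ranking, the forecaster judged that the carbon end of the dipole should engage C9 most strongly. The forecaster expected the C6-C9 distance at the transition state to be noticeably shorter than the O5-C8 distance. The forecaster reasoned that conjugation with the aryl ring should stabilise the dipole and add to the barrier. It argued that a reactive dipole and an alkyne with a strongly withdrawing group should make good partners. The forecaster inferred a figure for the barrier from these two points.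

Three things are left to settle: how high the barrier is, how long the two new bonds are at the transition state, and where that structure stands along the path. The saddle point found for this step has a single imaginary frequency of 406i cm-1. Along the path the bonds change in one stage.

For the energies, unless the sentence names something else, read every energy as electronic energy with zero-point energy at ωB97M-V/def2-TZVP on geometries from B3LYP-D3(BJ)/def2-SVP in the gas phase and every barrier as measured from the separated molecules. Between the two sides of the equation lies a reaction energy of -82.7 kcal/mol in electronic energy with zero-point energy between the separate, relaxed molecules of the two sides at ωB97M-V/def2-TZVP//B3LYP-D3(BJ)/def2-SVP in the gas phase. How high is the climb to the saddle point? On the geometries optimised at B3LYP-D3(BJ)/def2-SVP, the saddle point's and those of the minima on both sides, the barrier in electronic energy with zero-point energy above the separated molecules in the gas phase comes to 7.2 kcal/mol at B3LYP-D3(BJ)/def2-SVP, 5.8 kcal/mol at B3LYP-D3(BJ)/6-31G(d), 12.0 kcal/mol at M06-2X/6-311+G(d,p), 12.2 kcal/mol at ωB97X-D/6-311+G(d,p) and 11.0 kcal/mol at ωB97M-V/def2-TZVP. The blind forecast of 12.0 kcal/mol for the barrier in electronic energy with zero-point energy above the separated molecules at ωB97M-V/def2-TZVP//B3LYP-D3(BJ)/def2-SVP in the gas phase turned out 1.0 kcal/mol too high, which counts as a hit.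

Next come the continuum media: the barrier, counted from the separated molecules, rises by 1.7 kcal/mol on the way from the gas phase into the SMD (solvation model based on density) continuum model of acetonitrile, at B3LYP-D3(BJ)/def2-SVP, in electronic energy. Likewise, the barrier, counted from the separated molecules, rises by 1.6 kcal/mol on the way from the gas phase into the SMD (solvation model based on density) continuum model of toluene, at B3LYP-D3(BJ)/def2-SVP, in electronic energy.

What do the orbitals of the two partners look like on their own? Partner A has the HOMO of partner A at -6.6 eV at B3LYP-D3(BJ)/def2-SVP and the LUMO of partner A at -1.8 eV at B3LYP-D3(BJ)/def2-SVP. Partner B has the HOMO of partner B at -8.9 eV at B3LYP-D3(BJ)/def2-SVP and the LUMO of partner B at -0.3 eV at B3LYP-D3(BJ)/def2-SVP. The gap from the HOMO of partner B to the LUMO of partner A at B3LYP-D3(BJ)/def2-SVP, 7.1 eV, is larger than the gap from the HOMO of partner A to the LUMO of partner B at B3LYP-D3(BJ)/def2-SVP, 6.3 eV.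

Back at the saddle point, the question is how far apart the reacting atoms still stand. The contact between the two carbons comes out with C6-C9 at 2.28 Å at the transition state. The forecast of 2.20 Å for C6-C9 turned out 0.08 Å too short, which counts as a hit. The contact at the oxygen end comes out with O5-C8 at 2.21 Å. The forecast of 2.50 Å for O5-C8 turned out 0.29 Å too long. The guess that C6-C9 would be noticeably shorter than O5-C8 did not hold, as C6-C9 is the longer of the two. The finished ring carries C6-C9 at 1.43 Å at the product end of the path and O5-C8 at 1.33 Å.

The bond orders are of Wiberg's kind, in the IAO basis and the charges are IAO charges, at B3LYP-D3(BJ)/def2-SVP. The bond order of C6-C9 at the transition state, 0.23, and that of O5-C8, 0.24, are about the same. Inside the partners the saddle point has N4-O5 with a bond order of 1.42 at the transition state, C6-N4 with a bond order of 2.12 and C9-C8 with a bond order of 2.58.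

Charge is on the move between the molecules as well: partner A has given up 0.07 e of charge at the transition state, and partner B has taken up 0.07 e of charge at the transition state. Atom by atom, the charge at the oxygen end runs from -0.36 e on O5 at the reactant end of the path to -0.29 e on O5 at the transition state. The carbon that meets this oxygen runs from -0.13 e on C8 at the reactant end of the path to -0.11 e on C8 at the transition state. At the other end of the dipole the figures run from 0.00 e on C6 at the reactant end of the path to 0.04 e on C6 at the transition state. The carbon that meets it runs from -0.09 e on C9 at the reactant end of the path to -0.14 e on C9 at the transition state.

The motion across the saddle point comes next: of the stretching of the two forming bonds in the imaginary mode, C6-C9 makes up 61%. How do the two new bonds compare in progress? At the transition state, O5-C8 and C6-C9 are about equally far along, with a synchronicity of 0.99 at the transition state. On average the two forming bonds stand at 20% of their change in bond order at the transition state. The blind forecast that the transition state would be early holds: this is an early transition state.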